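What could the forecaster see, and what could it not? It had the structures, the bonds marked to change, the level, the medium and the question put to it, and it had no number from the calculation. So the first thing to establish is what the drawing itself contains. The step as drawn is `FC(F)(F)[C:6]([CH:3]=[C:4]=[O:1])=[O:5].FC(F)(F)[C:9]#[CH:10]>>FC(F)(F)[c:6]1[cH:3][c:4](=[O:1])[cH:10][c:9](C(F)(F)F)[o:5]1`. As drawn, from left to right, this step is a [4+2] cycloaddition of an alpha-oxoketene with an alkyne to a 4H-pyran-4-one. Partner A is `[O:1]=[C:4]=[CH:3][C:6](=[O:5])C(F)(F)F`, which bears O1, C3, C4, O5 and C6, and partner B is `[CH:10]#[C:9]C(F)(F)F`, which bears C9 and C10.

What does the drawing settle? In partner A a chain runs from the carbonyl oxygen O5 through C6 and C3 to the central ketene carbon C4, and O1 sits on C4. In partner B, C9 carries a trifluoromethyl group and C10 carries the hydrogen. Partner A has a trifluoromethyl group as well, on C6. Two bonds form, O5-C9 and C4-C10. The drawn product has a ring of six atoms. That much is plain reading, and it says nothing about lengths or energies at the saddle point.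

Everything past this point had to be argued from the structures alone. The forecaster reasoned that C4 would be by far the most electrophilic site in partner A. It reasoned that C10 would be the more nucleophilic end of the alkyne, because the trifluoromethyl group on C9 would withdraw density, but this premise is probably mistaken: such a group usually makes the far carbon, here C10, the electrophilic end. The forecaster expected a concerted but strongly asynchronous transition state, with C4-C10 well advanced and O5-C9 barely begun. It expected a much longer distance for O5-C9 than for C4-C10. The forecaster concluded that the transition state would be central overall, since C4-C10 would be well advanced while O5-C9 would be barely begun. On the height of the barrier, the forecaster argued that two electron-poor partners would make a mediocre orbital match, and that this should push the barrier up. It also reasoned that a ketene should react through a low-lying in-plane orbital at a low cost in distortion, and that this should pull the other way. It thought that these two effects would settle on one figure for the barrier.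

Each of those claims can now be tested, and the simplest test is a distance. Take the oxygen end of the new ring: the calculation finds O5-C9 at 2.12 Å at the transition state. The forecast of 2.60 Å for O5-C9 was 0.48 Å too long. At the carbon end the optimised structure has C4-C10 at 2.14 Å, and the forecast of 2.10 Å for C4-C10 was 0.04 Å too short, which counts as a hit. A distance means little without a reference, so what should these two be read against? Take O5-C9 at 1.35 Å at the product end of the path and C4-C10 at 1.48 Å.

What has to be known next is the energy, and an energy means nothing until its convention is fixed. What follows is electronic energy at ωB97M-V/def2-TZVP on geometries from B3LYP-D3(BJ)/def2-SVP in the gas phase wherever nothing else is named, with each barrier counted from the separated molecules. How far apart do the two sides of the step lie? Between them stands a -58.3 kcal/mol reaction energy in electronic energy between the separate, relaxed molecules of the two sides at ωB97M-V/def2-TZVP//B3LYP-D3(BJ)/def2-SVP in the gas phase. That figure describes the two ends and leaves the climb open. A first answer on the climb is a barrier of 14.8 kcal/mol in electronic energy above the separated molecules at B3LYP-D3(BJ)/def2-SVP in the gas phase. What is that climb made of? The 13.0 kcal/mol of electronic energy to distort partner A, the 10.9 kcal/mol of electronic energy to distort partner B and the electronic interaction energy of -9.1 kcal/mol between them add up to the barrier of 14.8 kcal/mol in electronic energy above the separated molecules at B3LYP-D3(BJ)/def2-SVP in the gas phase. Of the two partners' costs, the electronic distortion energy of partner B at B3LYP-D3(BJ)/def2-SVP in the gas phase, 10.9 kcal/mol, is smaller than that of partner A, 13.0 kcal/mol. Is the first figure the one the question asked for? The one it asked for is a barrier of 22.8 kcal/mol in electronic energy above the separated molecules at ωB97M-V/def2-TZVP//B3LYP-D3(BJ)/def2-SVP in the gas phase. The blind forecast of 25.0 kcal/mol for the barrier in electronic energy above the separated molecules at ωB97M-V/def2-TZVP//B3LYP-D3(BJ)/def2-SVP in the gas phase was 2.2 kcal/mol too high.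

One question is left: what does the saddle point look like as a whole? Distances alone cannot answer that, and a measure of bonding has to be defined before it is used. Here the charges are IAO charges and the bond orders are of Wiberg's kind, in the IAO basis, at B3LYP-D3(BJ)/def2-SVP. For the two new bonds, the bond order of O5-C9 at the transition state, 0.21, is smaller than that of C4-C10, 0.29. Along the chain of partner A the saddle point has an O5-C6 bond order of 1.60 at the transition state, a C6-C3 bond order of 1.27 and a C3-C4 bond order of 1.40. Beyond that chain stand an O1-C4 bond order of 2.02 and, in partner B, a C9-C10 bond order of 2.50. How far have the new bonds come from where they began? O5-C9 has made 19% of its change in bond order, and C4-C10 has made 28% of its change in bond order. The two forming bonds have made 24% of their change in bond order on average, with a synchronicity of 0.82 at the transition state. Along the path the bonds change in one stage. The blind forecast that the transition state would be central does not hold: the saddle point is early.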